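An acetate group and a hydroxyl group sit on neighbouring ring carbons in the structures of `C(O)[C@@H]1[C@H]([C@@H:6](O)[C@H:9]([O:8][C:1](C)=[O:2])[C@H](O/N=C/c2cc3ccccc3cc2)O1)O>>[OH:2][C:1](=[O:8])C.c1c2cc(/C=N/O[C@@H]3O[C@H](CO)[C@H]([C:6](=[CH:9]3)O)O)ccc2ccc1`. C9 bears the acetate through O8, and C6, bonded to C9, bears a hydroxyl group and H6. The other ring neighbour of C9 carries the oxygen of the oxime ether. The ring has six members, one of them oxygen. This is a loss of acetic acid from an acetate.

Two bonds break and one forms: O8-C9 and C6-H6 break, and O2-H6 forms. O2 is the carbonyl oxygen of the acetate, so the hydrogen on C6 goes to an oxygen of the group that leaves from C9. C1-O2 becomes a single bond and C1-O8 becomes double, which gives acetic acid. C9-C6 turns into a double bond, and the hydroxyl group on C6 remains in place in the product.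

How long are the three bonds at the transition state? Where does H6 stand between C6 and O2? The computation finds an O8-C9 distance of 1.43 Å at the start of the path and C6-H6 at 1.09 Å at the reactant end of the path. The saddle point shows lengths of 1.24 Å for O2-H6 and 1.92 Å for O8-C9 and 1.37 Å for C6-H6. The acetic acid has O2-H6 measuring 0.98 Å in the path's last minimum.

How far has each bond changed at the saddle point, and how do the two bonds at C1 compare? For this question, the Wiberg bond orders are those of GFN2-xTB. The bonds to H6 and to C9 appear as O2-H6 with a bond order of 0.43 at the transition state, C6-H6 with a bond order of 0.38 and O8-C9 with a bond order of 0.37. Around C1 and in the ring, the calculation returns C1-O2 with a bond order of 1.41 and C1-O8 with a bond order of 1.47, beside C9-C6 with a bond order of 1.35.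

What is the barrier, and what energy separates reactant and products? Barriers start from the minimum on the reactant side, as gas-phase free energy (low modes treated after Grimme, at 298 K and 1 atm). A neural network potential named OrbMol v2 supplied the energies and structures. The potential was fitted to ωB97M-V in def2-TZVPD. Every electronic energy holds a correction from a small network trained on related steps at the potential's target DFT level. This step carries a 48.3 kcal/mol barrier. For the products, the computation returns an energy change of -6.0 kcal/mol, between the path's two minima, the products lying together as one complex. One starting conformer underlies the barrier. Not drawn is a hydrogen bond at the end, from the former H6 to an oxygen. The correction enters the electronic energy only, and the thermal terms are the potential's own.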